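What actually happens along the path of this step, and how high is its barrier?

Let us take it slowly and start at the reactant end of the path, where every bond stands as drawn: `CC[C@@]1(C(=O)OC)C[C@@H:5]2[CH:6]=[CH:7][C@H:4]1[N:9]=[N:1]2>>CC[C@@]1(C(=O)OC)C[CH:5]=[CH:6][CH:7]=[CH:4]1.[N:1]#[N:9]`. The step drawn here, read from left to right, is a retro-Diels-Alder loss of dinitrogen from the bicyclic adduct of an azine and an alkene.

Look at the left-hand structure with a pencil in your hand. C5 and C4 are the two bridgeheads of a bicycle, each carrying one hydrogen, and three bridges of two atoms join them. One bridge is the pair N1 and N9, joined by a double bond, with N1 bonded to C5 and N9 bonded to C4. Another is the pair C6 and C7, also joined by a double bond. The third runs from C5 through a methylene group to a quaternary carbon, and from there on to C4. That quaternary carbon carries the ethyl group and the methyl ester. Each ring of this bicycle has six atoms.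

Now read the right-hand side. Two bonds break: C5-N1 and N9-C4. The pair N1 and N9 leaves as dinitrogen, and its link becomes a triple bond. What remains is a six-membered ring with two carbon-carbon double bonds. C5-C6 rises to a double bond, C4-C7 rises to a double bond, and C7-C6 drops to a single bond. The ethyl group and the ester stay on their carbon.

The drawings tell us which bonds change. The rest we take from the calculation, and two conventions come along with it. Energies are given in electronic energy at B3LYP-D3(BJ)/def2-SVP in the gas phase, unless something else is named, and a barrier is counted from the minimum at the reactant end of the path. For the bonds, the bond orders are of Wiberg's kind, in the IAO basis.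

Now walk along the path. Where does the transition state lie? The transition state lies at 25% of the stretch of the path in which the bonds change. How high does it stand? The calculation gives a barrier of 7.0 kcal/mol in electronic energy above the minimum at the reactant end of the path at B3LYP-D3(BJ)/def2-SVP in the gas phase. Beside it stands a barrier of 10.5 kcal/mol in electronic energy above the minimum at the reactant end of the path at ωB97M-V/def2-TZVP//B3LYP-D3(BJ)/def2-SVP in the gas phase. How far have the two breaking bonds gone at that saddle point? The two breaking bonds have made 37% of their change in bond order at the transition state, on average: by that measure (under 40% early, over 60% late) it is early; where it lies on the way, in per cent of the stretch, is another measure.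

Do C5-N1 and N9-C4 change together, or one after the other? Along the path C5-N1 and N9-C4 change together. C5-N1 and N9-C4 are about equally far along at the transition state. Taking each bond in turn, C5-N1 is half changed at 33% of the stretch of the path in which the bonds change, and N9-C4 is half changed at 34% of that stretch. Along the path the bonds change in one stage.

Keep your eye on C5-N1 and N9-C4: at 50% of the stretch of the path in which the bonds change the electronic energy at B3LYP-D3(BJ)/def2-SVP in the gas phase is 1.8 kcal/mol below the minimum at the reactant end of the path, with C5-N1 at 2.09 Å (bond order 0.26), N9-C4 at 2.06 Å (0.27). The same two bonds are the ones to read again: at 98% of that stretch the energy is -23.2 kcal/mol, with C5-N1 at 2.57 Å (bond order 0.05), N9-C4 at 2.49 Å (0.06).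

At 98% of that stretch the path is not yet at its end: the energy there lies 13.1 kcal/mol above the minimum at the product end of the path. For the whole step the calculation finds a reaction energy in electronic energy between the minima at the two ends of the path at B3LYP-D3(BJ)/def2-SVP in the gas phase that comes to -36.3 kcal/mol.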